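I start with the bonds, and I read them off `C[c:2]1nc[cH:1][n:5][n:7]1.CS[C:9]#[CH:6]>>CS[c:9]1[cH:1]cn[c:2](C)[cH:6]1.[N:5]#[N:7]`. C2-C6 and C1-C9 form. C2-N7 and N5-C1 break. In `C[c:2]1nc[cH:1][n:5][n:7]1` the six-membered ring holds the methyl group on C2 and a hydrogen on C1. N5 and N7 are neighbours in that ring. They stay bonded to each other and leave as `N#N`. In `[CH:6]#[C:9]SC`, C9 carries the sulfur and C6 carries a hydrogen. The new ring of `CS[c:9]1[cH:1]cn[c:2](C)[cH:6]1` has six atoms. It holds C9, C1, C2 and C6, along with the old ring nitrogen and the carbon beside it.

Now I fix where the structures come from. The saddle point and the minima on both sides were optimised at B3LYP-D3(BJ)/def2-SVP. Every other level in this text is a single point on those structures. The step drawn here, read from left to right, is a Diels-Alder reaction of a triazine or pyridazine with an alkyne in which dinitrogen leaves in the same kinetic step. From the saddle point the path followed at this level leads down to the aromatic ring and dinitrogen and passes the bicyclic adduct's geometry without stopping at a minimum.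

I have three questions. How high is the saddle point? What is the reaction energy? How far do these numbers differ from one level to another? I begin with the level of the optimisation. The level is B3LYP-D3(BJ)/def2-SVP in the gas phase and the energies are given in electronic energy, unless something else is named; a barrier is counted from the separated molecules. The step faces a barrier of 18.8 kcal/mol above the separated molecules, in electronic energy at B3LYP-D3(BJ)/def2-SVP in the gas phase. For the whole step I write down a -99.5 kcal/mol reaction energy between the separate, relaxed molecules of the two sides, in electronic energy at B3LYP-D3(BJ)/def2-SVP in the gas phase. Those two numbers are my reference.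

Next I keep the basis set and take B3LYP/def2-SVP. What does this single point give? The step faces a barrier of 27.8 kcal/mol above the separated molecules, in electronic energy at B3LYP/def2-SVP//B3LYP-D3(BJ)/def2-SVP in the gas phase. From B3LYP-D3(BJ)/def2-SVP to B3LYP/def2-SVP//B3LYP-D3(BJ)/def2-SVP the barrier, counted from the separated molecules, rises by 9.0 kcal/mol; both barriers are in electronic energy in the gas phase. The whole step comes out with a -95.9 kcal/mol reaction energy between the separate, relaxed molecules of the two sides, in electronic energy at B3LYP/def2-SVP//B3LYP-D3(BJ)/def2-SVP in the gas phase.

That deals with the change of functional. Now I turn to the basis set, and I take B3LYP-D3(BJ)/def2-TZVP. What does this last single point give? The whole step comes out with a -98.4 kcal/mol reaction energy between the separate, relaxed molecules of the two sides, in electronic energy at B3LYP-D3(BJ)/def2-TZVP//B3LYP-D3(BJ)/def2-SVP in the gas phase. The step faces a barrier of 21.5 kcal/mol above the separated molecules, in electronic energy at B3LYP-D3(BJ)/def2-TZVP//B3LYP-D3(BJ)/def2-SVP in the gas phase. From B3LYP-D3(BJ)/def2-SVP to B3LYP-D3(BJ)/def2-TZVP//B3LYP-D3(BJ)/def2-SVP the barrier, counted from the separated molecules, rises by 2.7 kcal/mol; both barriers are in electronic energy in the gas phase.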